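How close does a forecast made from the bare structures come to the calculation on this step?

Let us begin with what the forecaster could see, and what not. The forecaster saw the structures, the bonds that change, the level, the medium and the questions asked. It saw no number of the calculation. The step in question is drawn like this: `O=C1CC[N+:7](=[CH2:9])[N-:6]1.Cl[C:8]#[CH:1]>>O=C1CC[N:7]2[CH2:9][CH:1]=[C:8](Cl)[N:6]12`. The step drawn here, read from left to right, is a 1,3-dipolar cycloaddition of an azomethine imine to an alkyne. To keep the names straight, partner A is `[CH2:9]=[N+:7]1CCC(=O)[N-:6]1`, which bears N6, N7 and C9, and partner B is `[CH:1]#[C:8]Cl`, which bears C1 and C8.

Read the drawing slowly with me. Partner A is a five-membered ring with a carbonyl group in it. N7 carries the positive formal charge and a double bond to the methylene carbon C9. N6 stands next to the carbonyl carbon and carries the negative formal charge. Partner B has chlorine on C8 and hydrogen on C1. C9-C1 and N6-C8 are the two new bonds. As drawn, C9-N7 drops to a single bond, and C1-C8 goes from a triple to a double bond. In the product a second five-membered ring is fused to the original one.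

Now follow the forecaster's thinking. The forecaster reasoned that the carbonyl group would spread the negative charge of N6 into the amide. It reasoned that N6 would then be only moderately nucleophilic. The forecaster mistakenly expected C9 to carry the largest coefficient of the dipole's occupied frontier orbital, which in an azomethine imine is largest on the end nitrogen, here N6. It expected the chlorine to polarize the alkyne and give C1 the larger coefficient in the empty orbital. The forecaster concluded that C9-C1 should be the shorter of the two forming bonds at the transition state and N6-C8 the longer. On the energy side, the dipole would have to bend and the alkyne would have to start deforming toward the carbons of the product, and the forecaster counted that as the source of the climb from the complex. The forecaster judged the ring formation to be reasonably exothermic. It concluded that the transition state should stand at a central position, neither reactant-like nor product-like.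

Now to the calculation, one question at a time. The path has a single stage. For the energies, unless the sentence names something else, read every energy as electronic energy with zero-point energy at ωB97M-V/def2-TZVP on geometries from B3LYP-D3(BJ)/def2-SVP in the gas phase and every barrier as measured from the complex of the two partners. On the frontier orbitals, the gap from the HOMO of partner B to the LUMO of partner A at B3LYP-D3(BJ)/def2-SVP, 5.9 eV, is smaller than the gap from the HOMO of partner A to the LUMO of partner B at B3LYP-D3(BJ)/def2-SVP, 7.2 eV. Reshaping the partners has its price, and here the electronic distortion energy of partner A at B3LYP-D3(BJ)/def2-SVP in the gas phase, 9.0 kcal/mol, is smaller than that of partner B, 10.6 kcal/mol. Between the reshaped partners the calculation puts an electronic interaction energy of -13.7 kcal/mol between the two distorted partners at the transition state at B3LYP-D3(BJ)/def2-SVP in the gas phase. Seen from the separated molecules, the step has a barrier of 5.9 kcal/mol at B3LYP-D3(BJ)/def2-SVP in the gas phase, in electronic energy, above the separated molecules. Counted from the complex, the climb comes out as a barrier of 14.6 kcal/mol at ωB97M-V/def2-TZVP//B3LYP-D3(BJ)/def2-SVP in the gas phase, in electronic energy with zero-point energy, above the complex of the two partners. The blind forecast of 17.5 kcal/mol for the barrier in electronic energy with zero-point energy above the complex of the two partners at ωB97M-V/def2-TZVP//B3LYP-D3(BJ)/def2-SVP in the gas phase came out 2.9 kcal/mol too high. The step as a whole comes with a -53.5 kcal/mol reaction energy at ωB97M-V/def2-TZVP//B3LYP-D3(BJ)/def2-SVP in the gas phase, in electronic energy with zero-point energy, between the minima at the two ends of the path.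

Next, the geometry of the saddle point. The optimised structure has C9-C1 at 2.22 Å at the transition state. The forecast of 2.18 Å for C9-C1 came out 0.04 Å too short, which counts as a hit. For the other forming bond, the calculation shows N6-C8 at 2.37 Å. The forecast of 2.42 Å for N6-C8 came out 0.05 Å too long, which counts as a hit. For comparison, the calculation has C9-C1 at 1.51 Å at the product end of the path and N6-C8 at 1.39 Å.

One definition will help with the last question. By bond order is meant the Wiberg bond order in the IAO basis, by charge the IAO charge, at B3LYP-D3(BJ)/def2-SVP. The saddle point carries C9-C1 with a bond order of 0.32 at the transition state and N6-C8 with a bond order of 0.21. The two bonds drawn as multiple bonds stand at C9-N7 with a bond order of 1.42 and C1-C8 with a bond order of 2.49. The two forming bonds have made 25% of their change in bond order on average. The blind forecast that the transition state would be central does not hold: the transition state is early.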